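`COc1cccc([C:8](=[CH2:7])[CH2:9][Se@@:3](C)=[O:5])c1`

The ring to watch has five atoms: C7, C8, C9, Se3 and O5. They sit in this reaction: `COc1cccc([C:8](=[CH2:7])[CH2:9][Se@@:3](C)=[O:5])c1>>COc1cccc([C:8]([CH2:7][O:5][Se:3]C)=[CH2:9])c1`. The step drawn here, read from left to right, is a [2,3]-sigmatropic rearrangement of an allylic sulfoxide or selenoxide (the Mislow-Evans type).

Start with the left side. Se3 carries O5, a methyl group and C9. C9 is a methylene carbon joined to C8. C8 bears the aromatic ring with its methoxy group and holds a double bond to the terminal carbon C7. On the right side O5 sits on C7, and Se3 keeps O5 and the methyl group while C9 has let go of it. Se3 has three neighbours on the left and two on the right. O5 has one neighbour on the left and two on the right, Se3 and C7. C8 keeps its three neighbours, C7, C9 and the aromatic ring, on both sides. Seen from the ring, C7 and C9 swap roles: C7 is the double-bonded end on the left and C9 on the right.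

Four edges of the ring are bonds already drawn on the left, and the fifth, C7-O5, is the new bond. So C7-O5 forms and C9-Se3 breaks. In the same step, C8-C9 rises to a double bond, C7-C8 drops to a single bond, and Se3-O5 drops to a single bond. The aromatic ring and its methoxy group are drawn alike on both sides.

A synthetic chemist wants two things from a step like this: where the top of the climb lies and what it costs. Throughout, energies are given in electronic energy at B3LYP-D3(BJ)/def2-SVP in the gas phase and a barrier is counted from the minimum at the reactant end of the path, unless something else is named. Also, by bond order is meant the Wiberg bond order in the IAO basis.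

Take C7-O5 and C9-Se3 as the two distances to read. At 24% of the stretch of the path in which the bonds change, the electronic energy at B3LYP-D3(BJ)/def2-SVP in the gas phase is 5.8 kcal/mol above the minimum at the reactant end of the path, with C7-O5 at 2.44 Å (bond order 0.13), C9-Se3 at 2.23 Å (0.65).

Where does the transition state lie? The transition state is reached at 48% of the stretch of the path in which the bonds change. Judged by how far the bond changes have come, the transition state is early. The path has a single stage.

How high does it stand? The calculation gives a barrier of 9.1 kcal/mol in electronic energy above the minimum at the reactant end of the path at B3LYP-D3(BJ)/def2-SVP in the gas phase. Beside it stands a barrier of 16.9 kcal/mol in electronic energy above the minimum at the reactant end of the path at ωB97M-V/def2-TZVP//B3LYP-D3(BJ)/def2-SVP in the gas phase.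

Read C7-O5 and C9-Se3 once more. At 51% of the stretch of the path in which the bonds change, the electronic energy at B3LYP-D3(BJ)/def2-SVP in the gas phase is 9.0 kcal/mol above the minimum at the reactant end of the path, with C7-O5 at 2.06 Å (bond order 0.38), C9-Se3 at 2.50 Å (0.40). At 51% of that stretch the path is not yet at its end: the energy there lies 28.0 kcal/mol above the minimum at the product end of the path. The step has a reaction energy of -19.0 kcal/mol in electronic energy between the minima at the two ends of the path at B3LYP-D3(BJ)/def2-SVP in the gas phase. This step's reaction energy is better taken from ωB97M-V/def2-TZVP, which on the same geometries gives -14.4 kcal/mol.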